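Look at the starting molecule with me, `C=[C:4]([CH:3]=O)[C:2](O)=[O:6]`, and read what sits around the reacting atoms. C4 is the inner carbon of a terminal alkene, joined by a double bond to a methylene end. It also carries two carbonyl groups. One is the aldehyde group, whose carbon is C3. The other is the carboxylic acid group, whose carbon is C2, with a hydroxyl group on it and the carbonyl oxygen O6.

Now the product, `C=[C:4]=[C:2](O)[O:6][CH:3]=O`. What has happened to the aldehyde group? It has left carbon and sits on oxygen. C4-C3 breaks and C3-O6 forms, so the formyl group migrates from C4 to O6. The other two bonds go along with this in the drawing. C2-O6 drops to a single bond. C2-C4 rises to a double bond, which leaves C4 with a double bond on either side.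

Which atoms take part at the saddle point? C4, C3, O6 and C2, and there they form a ring of four atoms. The saddle point and the minima on both sides of it were optimised at B3LYP-D3(BJ)/def2-SVP, and every other level you are about to meet is a single point on those structures.

Two questions are open, then. How high is the climb to this four-membered arrangement? And how much does that number move when the level changes?

You need a convention before any energy: unless something else is named, an energy here is an electronic energy at B3LYP-D3(BJ)/def2-SVP in the gas phase, and a barrier is counted from the minimum at the reactant end of the path.

For the climb itself, the calculation gives a barrier of 61.5 kcal/mol in electronic energy above the minimum at the reactant end of the path at B3LYP-D3(BJ)/def2-SVP in the gas phase. What do the other levels make of it? With the saddle point and the minima on both sides kept as optimised at B3LYP-D3(BJ)/def2-SVP, the barrier in electronic energy above the minimum at the reactant end of the path in the gas phase comes to 61.0 kcal/mol at B3LYP/def2-SVP, 63.5 kcal/mol at M06-2X/def2-TZVP, 63.0 kcal/mol at ωB97M-V/def2-TZVP and 61.5 kcal/mol at B3LYP-D3(BJ)/def2-SVP.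

A separate matter is where the path ends. At the geometry's own level the calculation gives a reaction energy of 31.7 kcal/mol in electronic energy between the minima at the two ends of the path at B3LYP-D3(BJ)/def2-SVP in the gas phase. With the dispersion term left off it gives a reaction energy of 30.4 kcal/mol in electronic energy between the minima at the two ends of the path at B3LYP/def2-SVP//B3LYP-D3(BJ)/def2-SVP in the gas phase. The next functional yields a reaction energy of 29.2 kcal/mol in electronic energy between the minima at the two ends of the path at M06-2X/def2-TZVP//B3LYP-D3(BJ)/def2-SVP in the gas phase. The third yields a reaction energy of 31.8 kcal/mol in electronic energy between the minima at the two ends of the path at ωB97M-V/def2-TZVP//B3LYP-D3(BJ)/def2-SVP in the gas phase.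

Now back to the barrier, and set each level against the geometry's own, in the same order. According to the calculation, going from B3LYP-D3(BJ)/def2-SVP to B3LYP/def2-SVP//B3LYP-D3(BJ)/def2-SVP, in electronic energy in the gas phase, moves the barrier, counted from the minimum at the reactant end of the path, by 0.5 kcal/mol, which counts as about the same. Next, going from B3LYP-D3(BJ)/def2-SVP to M06-2X/def2-TZVP//B3LYP-D3(BJ)/def2-SVP, in electronic energy in the gas phase, raises the barrier, counted from the minimum at the reactant end of the path, by 1.9 kcal/mol. And finally, going from B3LYP-D3(BJ)/def2-SVP to ωB97M-V/def2-TZVP//B3LYP-D3(BJ)/def2-SVP, in electronic energy in the gas phase, raises the barrier, counted from the minimum at the reactant end of the path, by 1.5 kcal/mol.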